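`Fc1c(F)c(F)c([C@@H:7]2[CH:3]=[CH:2][CH2:5]2)c(F)c1F>>Fc1c(F)c(F)c(/[CH:7]=[CH:3]/[CH:2]=[CH2:5])c(F)c1F`

`O=C(C(F)(F)F)[C@H:7]1[CH:3]=[CH:2][CH2:5]1>>O=C(C(F)(F)F)/[CH:7]=[CH:3]/[CH:2]=[CH2:5]`

The two reactions drawn here belong to one class: read from left to right, each is an electrocyclic ring opening of a cyclobutene.

The single change between the two structures lies in the group on C7: a pentafluorophenyl group in the pentafluorophenyl member, a trifluoroacetyl group in the trifluoroacetyl member. Each reactant is a cyclobutene with one substituent, a four-membered carbon ring that holds one carbon-carbon double bond. Around the ring the atoms run C7, C3, C2, C5 and back to C7. C3 and C2 are the two alkene carbons, each with one hydrogen; C5 is a methylene carbon; C7 is a stereocentre that bears one hydrogen and the varied group. In the pentafluorophenyl member, C7 is bonded to a carbon of a benzene ring, and fluorine occupies all five other positions of that ring. In the trifluoroacetyl member, C7 is bonded to a carbonyl carbon, which also carries a trifluoromethyl group. The varied group stands directly on a reacting atom, one of the two ends of the bond that breaks. In both reactions C7-C5 breaks and the ring opens. C7-C3 rises to a double bond, C2-C5 rises to a double bond, and C3-C2 drops to a single bond. Each product is an open-chain diene, with C5 as its terminal methylene, the varied group on C7, and the C7-C3 double bond drawn trans.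

Every barrier below is computed at B3LYP-D3(BJ)/def2-SVP in the gas phase; each structure is optimised at B3LYP-D3(BJ)/def2-SVP, and the harmonic frequencies are computed on it at the same level; no lower barrier is named where the two lie within 1.0 kcal/mol; for either member a barrier is the height above the reactant at its lowest located minimum; for the free energies every molecule counts as an ideal gas at 1 atm and 298.15 K.

The pentafluorophenyl member comes to a barrier of 28.2 kcal/mol in electronic energy, the trifluoroacetyl member to one of 30.2 kcal/mol: the two lie 2.0 kcal/mol apart, and the pentafluorophenyl member has the lower barrier.

The barriers in free energy are 26.3 kcal/mol for the pentafluorophenyl member and 28.4 kcal/mol for the trifluoroacetyl member; the pentafluorophenyl member's is the lower by 2.1 kcal/mol.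

The pentafluorophenyl member's barrier moves by -1.9 kcal/mol from electronic energy to free energy, the trifluoroacetyl member's by -1.8 kcal/mol; the gap between the two, counted as the trifluoroacetyl member's barrier less the pentafluorophenyl member's, changes from +2.0 kcal/mol to +2.1 kcal/mol, by 0.1 kcal/mol.

Taking the counted pairs of the class together, 177 pairs of 120 reactions, the same change of the kind of energy moves a barrier by 1.7 kcal/mol in the median and a pair's gap by 0.4 kcal/mol, sizes without sign; eight of ten gaps move by 0.7 kcal/mol or less; 110 of the pairs have a gap that is called in electronic energy: in free energy the order is kept in 100 of these, turned round in none and too close to call in 10; the count takes in this pair too.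

When a further pair of the class is taken up, what the gap is in electronic energy serves as the estimate in free energy, and eight of ten stay within 0.7 kcal/mol of that; a single barrier is another matter: its median move, 1.7 kcal/mol, is at least twice the gap's, 0.4 kcal/mol; what is counted is what the change of the kind of energy does to a pair's gap, not the error of the harmonic treatment.

This pair's own move of the gap, 0.1 kcal/mol, lies within the 0.7 kcal/mol that covers eight cases of ten; the pair's order holds: the pentafluorophenyl member has the lower barrier in electronic energy and in free energy.

How often such an estimate holds was counted on some computed cases of the class; for further cases it may hold less often.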